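`COC(OC)[N+:2]([BH-:6](C)C)=[CH2:3]`

Let us start with what sits where. N2 carries three groups: the methylene end C3, joined to it by a double bond; a carbon bearing two methoxy groups; and B6. B6 holds two methyl groups and one hydrogen, H6. N2 has the formal positive charge and B6 the formal negative one. On the board we draw it like this: `COC(OC)[N+:2]([BH-:6](C)C)=[CH2:3]>>COC(OC)[N:2]([B:6](C)C)[CH3:3]`.

As drawn, from left to right, this step is a hydride shift from boron to carbon in the Lewis adduct of a borane and an imine.

The step starts from the Lewis adduct of the borane and the imine, and the B-N bond stays; this calculation treats that adduct alone, in the gas phase.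

Reading across, H6-C3 forms, B6-H6 breaks and C3-N2 drops to a single bond.

What should we make of the energy on structures alone? The forecaster reasoned that both charges would be quenched. It expected a strong carbon-hydrogen bond to replace a weaker boron-hydrogen bond. It also expected a new pi interaction between boron and nitrogen to add stabilization. The forecaster concluded that the step would run strongly downhill. On the climb, the forecaster thought the hydride would not need to travel far. It expected a cost from the angle at nitrogen and from partly breaking the nitrogen-carbon pi bond. The forecaster judged that the barrier would be low.

Now we need a scale. Barriers are counted from the reactant at its lowest located minimum; unless something else is named they are given in electronic energy, in the gas phase, at ωB97M-V/def2-TZVP//B3LYP-D3(BJ)/def2-SVP.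

For this saddle point the calculation gives a barrier of 28.0 kcal/mol in electronic energy above the reactant at its lowest located minimum at ωB97M-V/def2-TZVP//B3LYP-D3(BJ)/def2-SVP in the gas phase.

The blind forecast of 14.0 kcal/mol for the barrier in electronic energy above the reactant at its lowest located minimum at ωB97M-V/def2-TZVP//B3LYP-D3(BJ)/def2-SVP in the gas phase lies 14.0 kcal/mol under the calculated value.

Let us walk along the kinds of energy, starting from that bare electronic value. Our first line on the board is a barrier of 26.6 kcal/mol in electronic energy with zero-point energy above the reactant at its lowest located minimum at ωB97M-V/def2-TZVP//B3LYP-D3(BJ)/def2-SVP in the gas phase. The second line is a barrier of 26.5 kcal/mol in enthalpy above the reactant at its lowest located minimum at ωB97M-V/def2-TZVP//B3LYP-D3(BJ)/def2-SVP in the gas phase. Free energy enters as a barrier of 27.2 kcal/mol in free energy (harmonic, 1 atm) above the reactant at its lowest located minimum at ωB97M-V/def2-TZVP//B3LYP-D3(BJ)/def2-SVP in the gas phase. With the low modes treated separately we write a barrier of 26.8 kcal/mol in free energy (low modes after Grimme, 1 atm) above the reactant at its lowest located minimum at ωB97M-V/def2-TZVP//B3LYP-D3(BJ)/def2-SVP in the gas phase.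

A standard state is the reference at which each species is counted when its free energy is quoted, and for a dissolved species that reference is a fixed molar concentration. Under that convention we have a barrier of 27.2 kcal/mol in free energy (harmonic, 1 M) above the reactant at its lowest located minimum at ωB97M-V/def2-TZVP//B3LYP-D3(BJ)/def2-SVP in the gas phase. The low-mode treatment then stands at a barrier of 26.8 kcal/mol in free energy (low modes after Grimme, 1 M) above the reactant at its lowest located minimum at ωB97M-V/def2-TZVP//B3LYP-D3(BJ)/def2-SVP in the gas phase.

Now we keep the geometries and change the method. The barrier in electronic energy above the reactant at its lowest located minimum in the gas phase, always with the saddle point and the minima on both sides as optimised at B3LYP-D3(BJ)/def2-SVP, comes to 27.6 kcal/mol at B3LYP-D3(BJ)/def2-SVP, 28.1 kcal/mol at B3LYP/6-31G(d), 28.7 kcal/mol at M06-2X/def2-TZVP, 26.7 kcal/mol at PBE0-D3(BJ)/def2-SVP and 28.0 kcal/mol at ωB97M-V/def2-TZVP.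

Taking the shifts in turn, in electronic energy in the gas phase, the change from B3LYP-D3(BJ)/def2-SVP to M06-2X/def2-TZVP//B3LYP-D3(BJ)/def2-SVP raises the barrier, counted from the reactant at its lowest located minimum, by 1.1 kcal/mol. Next on the board, in electronic energy in the gas phase, the change from B3LYP-D3(BJ)/def2-SVP to PBE0-D3(BJ)/def2-SVP//B3LYP-D3(BJ)/def2-SVP moves the barrier, counted from the reactant at its lowest located minimum, by 0.9 kcal/mol, which counts as about the same. The third entry is plain: in electronic energy in the gas phase, the change from B3LYP-D3(BJ)/def2-SVP to B3LYP/6-31G(d)//B3LYP-D3(BJ)/def2-SVP moves the barrier, counted from the reactant at its lowest located minimum, by 0.5 kcal/mol, which counts as about the same.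

Continuum media close the list. For the first of them, going from the gas phase to a conductor-like polarizable continuum model of toluene at B3LYP-D3(BJ)/def2-SVP, in electronic energy, moves the barrier, counted from the reactant at its lowest located minimum, by 0.9 kcal/mol, which counts as about the same. The second entry reads across to the same solvent: going from the gas phase to the SMD (solvation model based on density) continuum model of toluene at B3LYP-D3(BJ)/def2-SVP, in electronic energy, raises the barrier, counted from the reactant at its lowest located minimum, by 1.5 kcal/mol. Turning to the polar medium, going from the gas phase to a conductor-like polarizable continuum model of acetonitrile at B3LYP-D3(BJ)/def2-SVP, in electronic energy, raises the barrier, counted from the reactant at its lowest located minimum, by 1.5 kcal/mol. Beside it we note that going from the gas phase to the SMD (solvation model based on density) continuum model of acetonitrile at B3LYP-D3(BJ)/def2-SVP, in electronic energy, raises the barrier, counted from the reactant at its lowest located minimum, by 2.2 kcal/mol.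

Where does the step lead? The path ends at a reaction energy of -42.4 kcal/mol in electronic energy between the minima at the two ends of the path at ωB97M-V/def2-TZVP//B3LYP-D3(BJ)/def2-SVP in the gas phase. Our smaller basis gives a reaction energy of -42.6 kcal/mol in electronic energy between the minima at the two ends of the path at B3LYP-D3(BJ)/def2-SVP in the gas phase. The separated species show a reaction energy of -38.4 kcal/mol in electronic energy between the separate, relaxed molecules of the two sides at ωB97M-V/def2-TZVP//B3LYP-D3(BJ)/def2-SVP in the gas phase.

The blind forecast of -35.0 kcal/mol for the reaction energy in electronic energy between the separate, relaxed molecules of the two sides at ωB97M-V/def2-TZVP//B3LYP-D3(BJ)/def2-SVP in the gas phase lies 3.4 kcal/mol over the calculated value.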